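`CC/[CH:9]=[CH:2]/[CH:1]=[O:8].CC(C)O[CH:6]=[CH2:4]`

I start with the groups. An ethyl group sits on C9 of `CC/[CH:9]=[CH:2]/[CH:1]=[O:8]`, and C1 at the other end of the chain is the aldehyde carbon, double-bonded to O8. An isopropoxy group sits on C6 of `CC(C)O[CH:6]=[CH2:4]`, and C4 next to it is a bare methylene end. The product is `CC[C@H:9]1[CH:2]=[CH:1][O:8][C@@H:6](OC(C)C)[CH2:4]1`.

The step drawn here, read from left to right, is a hetero-Diels-Alder reaction of a heterodiene with an alkene.

I read the changes off the drawing. C9-C4 forms. O8-C6 forms. C2-C1 rises to a double bond. C9-C2 drops to a single bond. C1-O8 drops to a single bond. C4-C6 drops to a single bond. The product ring holds six atoms: O8, C1, C2, C9, C4 and C6.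

Now the expectations from the structures. The forecaster reasoned that the conjugated aldehyde would be electron-poor and the vinyl ether electron-rich. It reasoned that this matching should make C9-C4 the more advanced bond. It expected an asynchronous saddle point with some zwitterion character. That should lower the barrier against a symmetric process between unactivated partners. The forecaster judged that swapping a carbon-oxygen double bond for a single bond should make the net gain smaller than in an all-carbon case. It expected the new ring to cost something and the conjugation to be lost, yet the step should still run clearly downhill.

I fix the frame before any energy. Here the level is ωB97M-V/def2-TZVP//B3LYP-D3(BJ)/def2-SVP in the gas phase, energies are told in electronic energy and a barrier is measured from the separated molecules, save where something else is named. The saddle point I want is the endo one. The climb comes to a barrier of 17.5 kcal/mol at ωB97M-V/def2-TZVP//B3LYP-D3(BJ)/def2-SVP in the gas phase, in electronic energy, above the separated molecules. The blind forecast of 19.0 kcal/mol for the barrier in electronic energy above the separated molecules at ωB97M-V/def2-TZVP//B3LYP-D3(BJ)/def2-SVP in the gas phase lies 1.5 kcal/mol over the calculated value and counts as a hit.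

I go through the kinds of energy in turn. With the zero-point term I reach a barrier of 19.2 kcal/mol at ωB97M-V/def2-TZVP//B3LYP-D3(BJ)/def2-SVP in the gas phase, in electronic energy with zero-point energy, above the separated molecules. Enthalpy gives a barrier of 18.5 kcal/mol at ωB97M-V/def2-TZVP//B3LYP-D3(BJ)/def2-SVP in the gas phase, in enthalpy, above the separated molecules.

The free energy of activation is the gap in Gibbs free energy between the saddle point and the starting state at a chosen temperature and standard state.

The harmonic treatment yields a barrier of 32.3 kcal/mol at ωB97M-V/def2-TZVP//B3LYP-D3(BJ)/def2-SVP in the gas phase, in free energy (harmonic, 1 atm), above the separated molecules. The low modes after Grimme yield a barrier of 33.1 kcal/mol at ωB97M-V/def2-TZVP//B3LYP-D3(BJ)/def2-SVP in the gas phase, in free energy (low modes after Grimme, 1 atm), above the separated molecules. I switch the standard state and find a barrier of 30.4 kcal/mol at ωB97M-V/def2-TZVP//B3LYP-D3(BJ)/def2-SVP in the gas phase, in free energy (harmonic, 1 M), above the separated molecules. With the Grimme treatment I find a barrier of 31.2 kcal/mol at ωB97M-V/def2-TZVP//B3LYP-D3(BJ)/def2-SVP in the gas phase, in free energy (low modes after Grimme, 1 M), above the separated molecules.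

Next I move the zero to the complex. There the climb is a barrier of 19.9 kcal/mol at ωB97M-V/def2-TZVP//B3LYP-D3(BJ)/def2-SVP in the gas phase, in electronic energy, above the complex of the two partners. The free-energy count from that complex shows a barrier of 23.5 kcal/mol at ωB97M-V/def2-TZVP//B3LYP-D3(BJ)/def2-SVP in the gas phase, in free energy (low modes after Grimme, 1 atm), above the complex of the two partners.

I return to electronic energy for the gap between the two zeros. Counted from the complex of the two partners the barrier in electronic energy at B3LYP-D3(BJ)/def2-SVP in the gas phase is 4.7 kcal/mol higher than counted from the separated molecules. The depth of the complex is no sharp number here: in a double-zeta basis close partners borrow each other's basis functions, and that lowers both the complex and the transition state by a few kcal/mol against the separated molecules.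

I follow the step to its end. The path has a reaction energy of -28.7 kcal/mol at ωB97M-V/def2-TZVP//B3LYP-D3(BJ)/def2-SVP in the gas phase, in electronic energy, between the minima at the two ends of the path. The step also has a reaction energy of -31.7 kcal/mol at ωB97M-V/def2-TZVP//B3LYP-D3(BJ)/def2-SVP in the gas phase, in electronic energy, between the separate, relaxed molecules of the two sides. The blind forecast of -24.0 kcal/mol for the reaction energy in electronic energy between the separate, relaxed molecules of the two sides at ωB97M-V/def2-TZVP//B3LYP-D3(BJ)/def2-SVP in the gas phase lies 7.7 kcal/mol over the calculated value.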